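`CC/[C:8](C)=[S+:5]/[O-:6].c1coc([C:2]#[CH:3])n1`

On C8 of `CC/[C:8](C)=[S+:5]/[O-:6]` sit a methyl group and an ethyl group, and as drawn the ethyl group stands trans to O6 across the double bond between C8 and S5. C8 carries no hydrogen. S5 bears a formal positive charge and O6, the terminal atom of this chain, a formal negative charge. The partner, `[CH:3]#[C:2]c1ncco1`, has a triple bond between C2 and C3. C3 is the terminal carbon and carries one hydrogen. C2 carries an oxazole ring, attached through the ring carbon that lies between the ring oxygen and the ring nitrogen.

The two molecules are joined at both ends of the triple bond. C8-C2 forms at the substituted end and O6-C3 forms at the terminal end, so two new bonds link the partners. In the same step C8-S5 drops to a single bond and C2-C3 drops to a double bond. At the transition state the reacting atoms C8, S5, O6, C3 and C2 make up a ring of five atoms.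

The product is `CC[C@:8]1(C)[S:5][O:6][CH:3]=[C:2]1c1ncco1`. Its new ring runs from C8 through S5, O6, C3 and C2 and closes back onto C8, and the formal charges of S5 and O6 are gone. C8 now has four different neighbours: the methyl group, the ethyl group, S5 and C2. It is drawn as a stereocentre with one defined configuration. C3 keeps its hydrogen and is now bonded to O6. C2 keeps the oxazole ring, which is drawn unchanged on the new double bond of the product.

As drawn, this reaction is a 1,3-dipolar cycloaddition of a sulfine (a thiocarbonyl oxide) to an alkyne; a card of that class is counted over 33 such reactions that we have computed ourselves, each with a path that joins its two ends; all of them are computed here along the path that bonds the substituted carbon of the alkyne to the carbon end of the dipole, and vary in the group trans to the oxygen on the thiocarbonyl S-oxide's methyl-bearing carbon and in the group on the triple bond. At ωB97M-V/def2-TZVP//B3LYP-D3(BJ)/def2-SVP in the gas phase, all energies are electronic; a barrier counts from the separated molecules. From 17.0 kcal/mol to 23.7 kcal/mol run the middle eight tenths of the card's barriers; the median of all is 19.5 kcal/mol. With each member left out in turn, the median of the others misses its barrier by 1.9 kcal/mol on the mean and comes within two kcal/mol for 64% of them. The card's estimate for this reaction, made without it, comes to 19.5 kcal/mol. The calculation gives a barrier of 19.9 kcal/mol. Against the card's middle eight tenths this barrier lies inside the span. The estimate missed by 0.4 kcal/mol, too low; that is smaller than the card's mean error of 1.9 kcal/mol. At the saddle point, for C8-C2 the card's middle eight tenths run from 2.32 Å to 2.54 Å, the card's estimate is 2.41 Å, the calculated length 2.47 Å; for O6-C3 the card's middle eight tenths run from 1.90 Å to 2.04 Å, the card's estimate is 1.98 Å, the calculated length 1.92 Å. By how far its bonds have changed, this is an early transition state.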